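`FC(F)(F)c1cccc([C@H:7]2[CH:6]=[CH:1][O:4]2)c1`

The reactant is built on a four-membered ring that holds one oxygen and three carbons. O4 is bonded to C1 and C7. C1 and C6 share the ring double bond, and each carries one hydrogen. C7 is the saturated ring carbon: it bears one hydrogen and a benzene ring, which has a trifluoromethyl group meta to the point of attachment. The step runs as `FC(F)(F)c1cccc([C@H:7]2[CH:6]=[CH:1][O:4]2)c1>>FC(F)(F)c1cccc(/[CH:7]=[CH:6]/[CH:1]=[O:4])c1`. The step drawn here, read from left to right, is a four-electron ring opening of a 2H-oxete. O4-C7 breaks. O4-C1 rises to a double bond, C6-C7 rises to a double bond, and C1-C6 drops to a single bond. The aryl ring stays on C7.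

How high is the barrier of this step? What number does one and the same saddle point yield in each kind of energy, at each level and in each medium? The level is ωB97M-V/def2-TZVP//B3LYP-D3(BJ)/def2-SVP in the gas phase and the energies are given in electronic energy, unless something else is named; a barrier is counted from the reactant at its lowest located minimum. The calculation places the saddle point at a barrier of 21.6 kcal/mol in electronic energy above the reactant at its lowest located minimum at ωB97M-V/def2-TZVP//B3LYP-D3(BJ)/def2-SVP in the gas phase.

Zero-point energy comes first, and with it the saddle point stands at a barrier of 20.3 kcal/mol in electronic energy with zero-point energy above the reactant at its lowest located minimum at ωB97M-V/def2-TZVP//B3LYP-D3(BJ)/def2-SVP in the gas phase. At the level of the geometry, going from electronic energy to electronic energy with zero-point energy at B3LYP-D3(BJ)/def2-SVP in the gas phase lowers the barrier, counted from the reactant at its lowest located minimum, by 1.3 kcal/mol. The enthalpy of activation is the enthalpy of the saddle point minus that of the reactant minimum, with zero-point and thermal terms included in both. This kind of energy brings a barrier of 20.3 kcal/mol in enthalpy above the reactant at its lowest located minimum at ωB97M-V/def2-TZVP//B3LYP-D3(BJ)/def2-SVP in the gas phase. The companion figure is a clause of its own: going from electronic energy to enthalpy at B3LYP-D3(BJ)/def2-SVP in the gas phase lowers the barrier, counted from the reactant at its lowest located minimum, by 1.4 kcal/mol. Free energy follows, with a barrier of 20.6 kcal/mol in free energy (harmonic, 1 atm) above the reactant at its lowest located minimum at ωB97M-V/def2-TZVP//B3LYP-D3(BJ)/def2-SVP in the gas phase. Going from electronic energy to free energy (harmonic, 1 atm) at B3LYP-D3(BJ)/def2-SVP in the gas phase moves the barrier, counted from the reactant at its lowest located minimum, by 1.0 kcal/mol, which counts as about the same. The treatment of the low modes enters next, and the saddle point then stands at a barrier of 20.5 kcal/mol in free energy (low modes after Grimme, 1 atm) above the reactant at its lowest located minimum at ωB97M-V/def2-TZVP//B3LYP-D3(BJ)/def2-SVP in the gas phase. Going from electronic energy to free energy (low modes after Grimme, 1 atm) at B3LYP-D3(BJ)/def2-SVP in the gas phase lowers the barrier, counted from the reactant at its lowest located minimum, by 1.1 kcal/mol. The standard state comes after that, with a barrier of 20.6 kcal/mol in free energy (harmonic, 1 M) above the reactant at its lowest located minimum at ωB97M-V/def2-TZVP//B3LYP-D3(BJ)/def2-SVP in the gas phase for the harmonic treatment. The Grimme treatment has a barrier of 20.5 kcal/mol in free energy (low modes after Grimme, 1 M) above the reactant at its lowest located minimum at ωB97M-V/def2-TZVP//B3LYP-D3(BJ)/def2-SVP in the gas phase.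

The same geometries then go to other levels. With the saddle point and the minima on both sides kept as optimised at B3LYP-D3(BJ)/def2-SVP, the barrier in electronic energy above the reactant at its lowest located minimum in the gas phase comes to 17.5 kcal/mol at B3LYP-D3(BJ)/def2-SVP, 25.1 kcal/mol at M06-2X/6-31G(d), 21.4 kcal/mol at PBE0-D3(BJ)/def2-SVP, 19.7 kcal/mol at PBE0-D3(BJ)/def2-TZVP and 21.6 kcal/mol at ωB97M-V/def2-TZVP. Set against the level of the geometry, in electronic energy in the gas phase, the change from B3LYP-D3(BJ)/def2-SVP to M06-2X/6-31G(d)//B3LYP-D3(BJ)/def2-SVP raises the barrier, counted from the reactant at its lowest located minimum, by 7.6 kcal/mol. Likewise, in electronic energy in the gas phase, the change from B3LYP-D3(BJ)/def2-SVP to PBE0-D3(BJ)/def2-SVP//B3LYP-D3(BJ)/def2-SVP raises the barrier, counted from the reactant at its lowest located minimum, by 4.0 kcal/mol, and in electronic energy in the gas phase, the change from B3LYP-D3(BJ)/def2-SVP to PBE0-D3(BJ)/def2-TZVP//B3LYP-D3(BJ)/def2-SVP raises the barrier, counted from the reactant at its lowest located minimum, by 2.2 kcal/mol.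

Continuum models enter last, for two media. Going from the gas phase to a conductor-like polarizable continuum model of acetonitrile at B3LYP-D3(BJ)/def2-SVP, in electronic energy, lowers the barrier, counted from the reactant at its lowest located minimum, by 1.7 kcal/mol, and going from the gas phase to the SMD (solvation model based on density) continuum model of acetonitrile at B3LYP-D3(BJ)/def2-SVP, in electronic energy, lowers the barrier, counted from the reactant at its lowest located minimum, by 1.3 kcal/mol. For the second medium, going from the gas phase to a conductor-like polarizable continuum model of toluene at B3LYP-D3(BJ)/def2-SVP, in electronic energy, moves the barrier, counted from the reactant at its lowest located minimum, by 0.9 kcal/mol, which counts as about the same, and going from the gas phase to the SMD (solvation model based on density) continuum model of toluene at B3LYP-D3(BJ)/def2-SVP, in electronic energy, moves the barrier, counted from the reactant at its lowest located minimum, by 0.7 kcal/mol, which counts as about the same.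

From the saddle point the path leads to `O=C/C=C/c1cccc(C(F)(F)F)c1`. The step shows a reaction energy in electronic energy between the minima at the two ends of the path at B3LYP-D3(BJ)/def2-SVP in the gas phase that comes to -32.7 kcal/mol. It also shows a reaction energy in electronic energy between the minima at the two ends of the path at ωB97M-V/def2-TZVP//B3LYP-D3(BJ)/def2-SVP in the gas phase that comes to -26.6 kcal/mol.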